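`C[C:2](/C=C/N)=[O+:4]/[O-:3]`

One change, and I fix it first. C2 carries a methyl group in both molecules, and the other group on C2 differs. In `CC(/C=C/N)=[O+]/[O-]` that group is 2-aminovinyl (trans). In `CCN(C)C/C(C)=[O+]\[O-]` it is (ethyl(methyl)amino)methyl. The varied group stands directly on a reacting atom.

Now the step itself, read off `C[C:2](/C=C/N)=[O+:4]/[O-:3]>>C[C:2]1(/C=C/N)[O:3][O:4]1`. O3 is the terminal oxygen and bears the formal negative charge. O4 bears the formal positive charge and is double-bonded to C2. C2-O3 forms. C2-O4 drops to a single bond. The product is a ring of three atoms, one carbon and two oxygens. I check `CCN(C)C/[C:2](C)=[O+:4]\[O-:3]>>CCN(C)C[C:2]1(C)[O:3][O:4]1` and find the same bookkeeping.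

What is open? How high is each barrier? How close has O3 come to C2 at each saddle point? What charge sits on O3 and on C2 there? Where does each step end?

I need energies now. For these, the level is ωB97M-V/def2-TZVP//B3LYP-D3(BJ)/def2-SVP in the gas phase and the energies are given in electronic energy, unless something else is named; a barrier is counted from the minimum at the reactant end of the path. On the two barriers the calculation finds that from the 2-aminovinyl (trans) member to the (ethyl(methyl)amino)methyl member the barrier in electronic energy above the minimum at the reactant end of the path at ωB97M-V/def2-TZVP//B3LYP-D3(BJ)/def2-SVP in the gas phase goes down by 5.3 kcal/mol, from 23.4 kcal/mol to 18.1 kcal/mol.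

Next I look at the two transition states, one feature at a time. The group stands on C2. The bond to ask about is C2-O3, the one that closes the ring. In the optimised structures C2-O3 at the transition state of the (ethyl(methyl)amino)methyl member, 1.99 Å, is shorter than that bond at the transition state of the 2-aminovinyl (trans) member, 2.04 Å. As for the place on the path, the transition state is early in both members.

Then the charges. A word on what they mean: the charges are IAO charges and the bond orders are of Wiberg's kind, in the IAO basis, at B3LYP-D3(BJ)/def2-SVP. O3 is the atom that arrives with the formal negative charge. I ask how this charge looks at each saddle point. Computed side by side, the charge on O3 at the transition state of the 2-aminovinyl (trans) member, -0.49 e, is more negative than that at the transition state of the (ethyl(methyl)amino)methyl member, -0.44 e. C2 is the atom that receives O3 and carries the varied group. The 2-aminovinyl (trans) member shows C2 with a charge of 0.40 e at the transition state of the 2-aminovinyl (trans) member. The (ethyl(methyl)amino)methyl member shows C2 with a charge of 0.42 e at the transition state of the (ethyl(methyl)amino)methyl member.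

Where does each step end? Both end at the three-membered ring, with the varied group still on the ring carbon. For the two end points, the reaction energy in electronic energy between the minima at the two ends of the path at ωB97M-V/def2-TZVP//B3LYP-D3(BJ)/def2-SVP in the gas phase for the 2-aminovinyl (trans) member, -11.6 kcal/mol, is higher than that for the (ethyl(methyl)amino)methyl member, -23.8 kcal/mol.

I also check the barriers at the level of the geometries. The 2-aminovinyl (trans) member has a barrier for the 2-aminovinyl (trans) member of 25.9 kcal/mol in electronic energy above the minimum at the reactant end of the path at B3LYP-D3(BJ)/def2-SVP in the gas phase. The (ethyl(methyl)amino)methyl member has a barrier for the (ethyl(methyl)amino)methyl member of 21.4 kcal/mol in electronic energy above the minimum at the reactant end of the path at B3LYP-D3(BJ)/def2-SVP in the gas phase.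

I have one item left. Which charge on O3 at the transition state goes with which barrier in this pair?

In this pair the lower barrier in electronic energy above the minimum at the reactant end of the path at ωB97M-V/def2-TZVP//B3LYP-D3(BJ)/def2-SVP in the gas phase goes with the less negative charge on O3 at the transition state.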